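`[cH:9]1c2c(cccn2)n[c:6]([N:10]2C[C@H]3CCC[C@H](N3)C2)[c:11]1-[c:7]1[c:2](-[c:4]2scc([n:8]2)C(F)(F)F)[cH:3]c(NC(NCC)=O)n[cH:1]1`

A pyridine ring and a naphthyridine make up the core of this molecule, joined by the single bond C7-C11: `[cH:9]1c2c(cccn2)n[c:6]([N:10]2C[C@H]3CCC[C@H](N3)C2)[c:11]1-[c:7]1[c:2](-[c:4]2scc([n:8]2)C(F)(F)F)[cH:3]c(NC(NCC)=O)n[cH:1]1`. On the pyridine, C7 lies between C1 and C2, and the carbon beyond C3 carries an ethylurea chain through its urea nitrogen. C2 is bonded to C4 of a thiazole, where C4 sits between the ring sulfur and N8, and a trifluoromethyl group occupies the ring carbon beside N8. On the naphthyridine, C11 lies between C6 and C9; C6 is bonded to a ring nitrogen of that system and also to N10. N10 belongs to a bridged bicyclic diamine, whose bridgehead carbons are linked by a secondary amine nitrogen, by a methylene chain, and by the path through N10.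

The motion under discussion is the turn about C7-C11. No bond forms or breaks: this is a rotation around the bond between two aromatic rings, through the flat form. Next to the axis, C1 bears a hydrogen, C2 bears an aryl ring, C9 bears a hydrogen and C6 bears a nitrogen substituent. The structures and energies were computed with OrbMol v2, a neural network potential. Going through the plane brings C2 past C9 and C1 past C6.

The drawing leaves several matters open. How far must the rings turn against each other? Does the axis stretch, and does the angle at C7 open? Which atoms meet on each edge? Do the groups on C2 and C6 stay still? What energy does the passage require, and where does the step finish?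

The geometry answers the first of these in turn. The twist of one ring against the other goes from about 70° at the start to 4° in the transition state and to about 65° at the end. The torsion C2-C7-C11-C6 is 172° at the saddle point. C7-C11 passes from 1.49 Å at the start to 1.50 Å in the transition structure and to 1.49 Å at the end. The angle C1-C7-C11 moves from 119° through 121° at the saddle to 118°. On the edge where C2 faces C9, the closest contact at the transition state is C4···H9 at 2.19 Å. Where C1 passes C6, the nearest approach is H1···N10 at 2.10 Å. The potential imitates ωB97M-V with def2-TZVPD. The neighbouring groups take part in the motion: the group joined through C2-C4 turns as well, and C6-N10 turns as well on the way.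

Barriers start from the first minimum, as gas-phase electronic energy. The passage crosses a saddle point 17.4 kcal/mol above the start. A single starting conformer underlies the barrier. The step ends 1.5 kcal/mol above its start, which gives 15.9 kcal/mol for the reverse step. Only this passage was computed, not the one that brings C2 past C6.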